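Let us draw both reactions on the board, the (methoxycarbonyl)methyl case as `COC(=O)C[NH2+:4][BH3-:5].C1CC1[CH:6]=[O:7]>>COC(=O)C[NH:4][BH2:5].C1CC1[CH2:6][OH:7]` and the propyl case as `CCC[NH2+:4][BH3-:5].C1CC1[CH:6]=[O:7]>>CCC[NH:4][BH2:5].C1CC1[CH2:6][OH:7]`. Each starts from the aldehyde `[O:7]=[CH:6]C1CC1`, with a cyclopropyl ring on C6 and O7 as the carbonyl oxygen. The other partner has B5 bonded to N4; B5 carries H5 and N4 carries H4. Two bonds form, H5-C6 and H4-O7, and two break, B5-H5 and H4-N4. One thing differs between the two reactions, the group on N4: (methoxycarbonyl)methyl in `[BH3-:5][NH2+:4]CC(=O)OC`, propyl in `[BH3-:5][NH2+:4]CCC`. The change sits directly on a reacting atom, the atom that gives up H4. In the (methoxycarbonyl)methyl group, a methylene stands between N4 and the ester carbonyl.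

What would one expect from these drawings alone? The forecaster reasoned that the ester group would pull electron density through that methylene, away from N4 and from B5. The hydride on B5 should then be less willing to move to C6, while the proton on N4 should be more acidic. The forecaster judged that hydride delivery would govern the barrier, and that the proton transfer would largely come along behind it. The propyl group was thought to do the opposite and enrich the boron hydride. The forecaster expected the propyl member to have the lower barrier, and it guessed a size for the gap between the two.

The setting, unless another is named: electronic energy, ωB97M-V/def2-TZVP//B3LYP-D3(BJ)/def2-SVP, the gas phase, with a barrier measured from the separated molecules. On the direction of the effect, the blind forecast that the propyl member would have the lower barrier holds: the barrier in electronic energy above the separated molecules at ωB97M-V/def2-TZVP//B3LYP-D3(BJ)/def2-SVP in the gas phase for the propyl member, 6.7 kcal/mol, is lower than that for the (methoxycarbonyl)methyl member, 8.9 kcal/mol. The blind forecast of 2.0 kcal/mol for the gap by which the propyl member would lie below the other, both barriers taken in electronic energy above the separated molecules at ωB97M-V/def2-TZVP//B3LYP-D3(BJ)/def2-SVP in the gas phase, came out 0.2 kcal/mol too small, which counts as a hit. Between the two members, the barrier in electronic energy above the separated molecules at ωB97M-V/def2-TZVP//B3LYP-D3(BJ)/def2-SVP in the gas phase of the (methoxycarbonyl)methyl member lies 2.2 kcal/mol above that of the propyl member.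

Now we look inside each transition state. By bond order is meant the Wiberg bond order in the IAO basis, at B3LYP-D3(BJ)/def2-SVP. The transition state is early in both members. We begin at N4, the atom that carries the changed group, with the proton H4 and its two bonds. H4-O7 and H4-N4 are about equally far along at the transition state of the propyl member, and H4-O7 and H4-N4 are about equally far along at the transition state of the (methoxycarbonyl)methyl member. H5 and its two bonds are the next pair on the board. B5-H5 and H5-C6 are about equally far along at the transition state of the propyl member, and at the transition state of the (methoxycarbonyl)methyl member, B5-H5 and H5-C6 are about equally far along. Then we set one half of the transfer against the other, with B5-H5 beside H4-N4. At the transition state of the propyl member, B5-H5 is further along than H4-N4, and B5-H5 is further along than H4-N4 at the transition state of the (methoxycarbonyl)methyl member. For the whole set of four bonds, the two members are about the same in the mean share of their change in bond order that the four forming and breaking bonds have made, the share of its change in bond order that H4-O7 has made, the share of its change in bond order that H5-C6 has made, the share of its change in bond order that H4-N4 has made, the share of its change in bond order that B5-H5 has made and the synchronicity, all at the transition state.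

At the end of the step, the reaction energy in electronic energy between the separate, relaxed molecules of the two sides at ωB97M-V/def2-TZVP//B3LYP-D3(BJ)/def2-SVP in the gas phase for the propyl member, -18.9 kcal/mol, and that for the (methoxycarbonyl)methyl member, -18.6 kcal/mol, are about the same. Our closing comparison returns to the barriers: the barrier in electronic energy above the separated molecules at B3LYP-D3(BJ)/def2-SVP in the gas phase for the (methoxycarbonyl)methyl member, 3.1 kcal/mol, is higher than that for the propyl member, -0.1 kcal/mol.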